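`COc1cccc([C:4]([CH2:9][O:5][CH:7]=[CH2:8])=[CH2:3])c1`

Start with the drawing. The aryl ring with its methoxy group sits on C4, the middle carbon of the allyl part. C4 is double-bonded to the methylene end C3 and single-bonded to the methylene C9, and C9 carries the ether oxygen O5. On the other side of O5 stands the vinyl group, C7 with its terminal carbon C8. The step as drawn is `COc1cccc([C:4]([CH2:9][O:5][CH:7]=[CH2:8])=[CH2:3])c1>>COc1cccc([C:4](=[CH2:9])[CH2:3][CH2:8][CH:7]=[O:5])c1`. The step drawn here, read from left to right, is a Claisen-type [3,3]-sigmatropic rearrangement of an allyl vinyl or allyl aryl ether, sulfide or amine.

From the structures, C8-C3 forms and O5-C9 breaks. C7-O5 rises to a double bond and C9-C4 rises to a double bond, while C8-C7 and C4-C3 drop to single bonds. The reacting atoms form a ring of six atoms at the transition state, and its shape is a boat.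

The forecaster reasoned that the step would pass through a single transition state with no intermediate, so the path should run in one stage. The forecaster thought the boat arrangement would cost extra energy compared with a chair. The forecaster judged that the aryl group on C4 and the remote methoxy group would act only weakly. It expected a barrier close to that of a parent allyl vinyl ether in a boat arrangement. The forecaster reasoned that O5-C9 would lengthen substantially before C8-C3 had closed much. It concluded that the transition state would still sit roughly midway, and it judged the position to be central.

Now the path itself. For everything that comes, energies are given in electronic energy at B3LYP-D3(BJ)/def2-SVP in the gas phase, unless something else is named, and a barrier is counted from the minimum at the reactant end of the path. The bond orders are of Wiberg's kind, in the IAO basis and the charges are IAO charges.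

Watch C8-C3 and O5-C9: at 4% of the stretch of the path in which the bonds change the electronic energy at B3LYP-D3(BJ)/def2-SVP in the gas phase is 14.9 kcal/mol above the minimum at the reactant end of the path, with C8-C3 at 2.70 Å (bond order 0.04), O5-C9 at 1.50 Å (0.86).

Where does the transition state lie? The transition state comes at 42% of the stretch of the path in which the bonds change. The blind forecast that the transition state would be central holds: the two forming and breaking bonds have made 44% of their change in bond order at the transition state, on average: by that measure (under 40% early, over 60% late) it is central; where it lies on the way, in per cent of the stretch, is another measure.

How high is the climb? The calculation gives a barrier of 34.7 kcal/mol in electronic energy above the minimum at the reactant end of the path at ωB97M-V/def2-TZVP//B3LYP-D3(BJ)/def2-SVP in the gas phase. The path's own profile has a barrier of 29.2 kcal/mol in electronic energy above the minimum at the reactant end of the path at B3LYP-D3(BJ)/def2-SVP in the gas phase. The blind forecast of 31.0 kcal/mol for the barrier in electronic energy above the minimum at the reactant end of the path at B3LYP-D3(BJ)/def2-SVP in the gas phase lies 1.8 kcal/mol over the calculated value and counts as a hit.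

Do the two bonds change together or one after the other? The blind forecast that O5-C9 would change before C8-C3 along the path holds: along the path O5-C9 changes before C8-C3. Going by the bond orders, O5-C9 is half changed at 38% of the stretch of the path in which the bonds change, and C8-C3 is half changed at 56% of that stretch.

How many stages does the path run in? The blind forecast that the path would run in one stage holds: along the path the bonds change in one stage.

Back to C8-C3 and O5-C9: at 49% of the stretch of the path in which the bonds change the electronic energy at B3LYP-D3(BJ)/def2-SVP in the gas phase is 28.7 kcal/mol above the minimum at the reactant end of the path, with C8-C3 at 2.31 Å (bond order 0.40), O5-C9 at 2.02 Å (0.32). The point at 49% of that stretch is not the path's end: its energy stands 45.2 kcal/mol above the minimum at the product end of the path. The step has a reaction energy of -16.5 kcal/mol in electronic energy between the minima at the two ends of the path at B3LYP-D3(BJ)/def2-SVP in the gas phase.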